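Question: which bonds change in each step of the chain of two computed steps that opens with `[H]/N=C(\C)C[C@@H]1CN1`, what does each saddle point look like, and how high is each barrier?

Answer. With labels the starting molecule is `[H]/N=[C:2](/[CH2:4][C@@H:5]1C[NH:1]1)[CH3:6]`. As drawn, it holds one three-membered ring, made of one nitrogen and two carbons, and one carbon-nitrogen double bond outside that ring. The ring nitrogen is N1, and it bears the hydrogen H1. One ring carbon is an unlabelled methylene group. The second ring carbon is C5, a stereocentre, and it carries the methylene carbon C4 as its side chain. C4 is bonded to C2. C2 is the carbon of the double bond: its partner there is an unlabelled nitrogen with one hydrogen, and its third substituent is the methyl carbon C6. No atom bears a formal charge.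

Which of several like atoms carries a label into the next step is our convention, no finding; otherwise an atom keeps its label throughout. From the first structure to the last, by the labels: N1-C2 and C6-H1 are there at the end and were not at the start; C2-C4, N1-C5, N1-H1 and C6-C2 were there at the start and are not at the end.

Three things are open for each step. Which bonds change? What molecule results? How high is the barrier?

The answer takes the first step whole. In step 1 N1-C2 forms and C2-C4 and N1-C5 break. The product is `[H]/N=C(\C)NCC=C`, with labels `[H]/N=[C:2](/[NH:1]C[CH:5]=[CH2:4])[CH3:6]`. The three-membered ring has opened, and no ring is left in the drawing. N1 now has three neighbours: H1, the unlabelled methylene carbon that was its ring neighbour in the reactant, and C2. C5 is bonded to that methylene carbon and to C4, and not to N1. C4 has given up C2 as a neighbour and has become a terminal methylene end. C5-C4 rises to a double bond. Read as groups, N1 carries an allyl group, while C2 holds two nitrogens and the methyl carbon C6.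

What does the saddle point between these two pictures look like? The reacting atoms N1, C2, C4 and C5 form a ring of four atoms there. How long are the three bonds that form or break? The optimised structure has lengths of 1.91 Å for C2-C4 and 1.64 Å for N1-C5 and 1.55 Å for N1-C2 at the saddle point of step 1. A word on the measures that come next: the bond orders are of Wiberg's kind, in the IAO basis and the charges are IAO charges, at B3LYP-D3(BJ)/def2-SVP on the data set's geometries. Computed at that geometry are C2-C4 with a bond order of 0.55 at the saddle point of step 1, N1-C5 with a bond order of 0.69 and N1-C2 with a bond order of 0.81. The remaining side of the ring appears as C5-C4 with a bond order of 1.14.

How high does this saddle point stand? What is given here are electronic energies, without zero-point or thermal corrections, at B3LYP-D3/TZVP in the gas phase, and a barrier counts from the side before its step, each molecule optimised on its own. Bond orders and charges are ours, at B3LYP-D3(BJ)/def2-SVP on the RGD1 data set's geometries; the energies, at B3LYP-D3/TZVP, are the set's own; it tied each saddle point to its reaction by a trained classifier and reports no path followed from any of them at a DFT level. The data set lists step 1 in the opposite direction: there the side told here as the reactant is listed as the product, and the barrier told here is counted from the data set's own energies of the saddle point and of that side. The calculation finds a barrier of 64.1 kcal/mol for step 1. Beside it stands a reaction energy of -19.9 kcal/mol for step 1.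

The second step takes `[H]/N=[C:2](\[CH3:6])[NH:1]C[CH:5]=[CH2:4]` as its reactant. In that reactant H1 sits on N1, N1 is bonded to C2, and C2 carries the methyl carbon C6. In step 2 C6-H1 forms and N1-H1 and C6-C2 break. Two molecules result. One is `C=CCN=C=N`, with labels `N=[C:2]=[N:1]C[CH:5]=[CH2:4]`. The second is `C`, methane, with labels `[CH4:6]`. In methane C6 is bonded to the former H1 and to the three hydrogens that it had as a methyl group. In the product that holds the allyl group C2 has only two neighbours, both nitrogens, and is drawn with a double bond to each. N1-C2 rises to a double bond. N1 has no hydrogen in this product, and its allyl group is drawn as in the reactant. The unlabelled nitrogen on C2 has one hydrogen on both sides of the step.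

And the saddle point of this step? The reacting atoms H1, N1, C2 and C6 form a ring of four atoms. Where does H1 stand between its two partners, and what is the gap between C6 and C2? The geometry shows lengths of 1.44 Å for C6-H1 and 1.28 Å for N1-H1 and 2.10 Å for C6-C2 at the saddle point of step 2. The bond orders there come out as C6-H1 with a bond order of 0.33, N1-H1 with a bond order of 0.43 and C6-C2 with a bond order of 0.36. The ring's remaining side is N1-C2 with a bond order of 1.49. How high is the climb? The energies give a barrier of 92.8 kcal/mol for step 2. With it comes a reaction energy of 17.6 kcal/mol for step 2. For the way back from the two products there is a reverse barrier of 75.2 kcal/mol for step 2.

With the last side reached, the two steps can be set on one scale. The numbers do not say that a molecule would take this road: the data set holds each step as an entry of its own, and the joining is ours: one entry's product is the next entry's reactant, and its energies in the two entries agree within 0.05 kcal/mol.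

One group of numbers is about the molecule at the joint and the two saddle points on either side of it. The way on from the product of step 1, 92.8 kcal/mol to get over step 2's saddle point, is higher than the way back, 84.0 kcal/mol to get over step 1's. On the common scale, step 2's barrier, 92.8 kcal/mol, is counted from the product of step 1, which lies 19.9 kcal/mol below the starting molecule: so the saddle point of step 2 lies 72.9 kcal/mol above the starting molecule.

The closing group is about this road as a whole, from its top to where it stops. The saddle point of step 2, 72.9 kcal/mol above the starting molecule, is the highest point of this chain. The largest barrier, 92.8 kcal/mol, is step 2's, and no rise to a later saddle point is larger: judged by electronic energy, step 2 is the slowest step of this chain. Finally, the end of this chain lies 2.3 kcal/mol below the starting molecule.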